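I read the drawing. `c1cc2nc(n(N3C(=S)N=C(C)[C@H](/N=N/c4cc(c([c:9]c4)OC[CH:5]=[CH2:1])[N+]([O-])=O)C3=O)c(c2cc1)=O)CCl>>c1(/N=N/[C@@H]2C(N(C(N=C2C)=S)n2c(nc3ccccc3c2=O)CCl)=O)cc([N+](=O)[O-])c2OC[C@@H:5]([CH2:1])[c:9]2c1` C9 is a ring carbon with no hydrogen on it. Its neighbour in the ring bears the oxygen of the allyl group. The other ring neighbour of that oxygen-bearing carbon bears the nitro group. The oxygen is joined to a methylene carbon, that carbon is joined to C5, and C5 is double-bonded to the terminal C1. The azo link stands para to the oxygen. It and the two heterocycles behind it are drawn alike on both sides.

What happens here is an attack of an aryl radical on an allyl group that makes a five-membered ring.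

Now the bonds. C5-C9 forms. C1-C5 drops to a single bond. No bond breaks as drawn. In the product, C1 is a terminal methylene on C5, and C5 sits in the new ring beside C9.

I have four questions. How far apart are C5 and C9 at the saddle? How long is C1-C5 in each picture? How large is the barrier? Where does the step finish?

I take the drawn double bond and note C1-C5 of length 1.32 Å in the path's first minimum. The optimised saddle point shows C5-C9 measuring 2.34 Å at the saddle point, beside C1-C5 of length 1.34 Å in the transition structure. I set next to these a C5-C9 distance of 1.51 Å at the product end and a C1-C5 distance of 1.48 Å at the product end.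

Now the energy. OrbMol v2 (a neural network potential) gave energies and coordinates. I fix the terms: gas-phase electronic energy is meant, measured from the path's first minimum. The climb comes out as a barrier that comes to 1.9 kcal/mol. I close the step with a -36.0 kcal/mol reaction energy between the minima at either end. The path was traced from one starting conformer. The potential mimics ωB97M-V with def2-TZVPD.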